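Two bonds have to be made in `COC(=O)C[N+:8](=[CH2:2])[O-:3].COC[CH:9]=[CH2:6]>>COC[C@@H:9]1[O:3][N:8](CC(=O)OC)[CH2:2][CH2:6]1`: C2-C6 and O3-C9. As drawn, from left to right, this step is a 1,3-dipolar cycloaddition of a nitrone to an alkene.

Take nothing on trust, and read the labels one at a time. C2 is the methylene carbon of the dipole, joined by a double bond to N8; N8 also holds O3, the oxygen with the negative formal charge, and the positive formal charge is drawn on N8 itself. N8 further bears a methylene group that ends in the ester group, and that side chain is still on N8 in the product as drawn. On the other partner, C6 is the terminal methylene carbon of the alkene and C9 is its inner carbon, which bears the methoxymethyl group. The drawing pairs the ends one way only: C2 with C6, O3 with C9. C2-N8 drops to a single bond, and C6-C9 drops to a single bond. The formal charges on N8 and O3 are gone in the product as drawn, where O3 links N8 to C9. The product ring has five members: one nitrogen, one oxygen and three carbons. The calculation follows the exo transition state, with the methoxymethyl group as the reference group.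

The drawing stops there: energies and bond orders come from the calculation. The level is B3LYP-D3(BJ)/def2-SVP in the gas phase, the energies are given in electronic energy and a barrier is counted from the complex of the two partners, unless something else is named. The bond orders are of Wiberg's kind, in the IAO basis.

What separates C2 from C6, and O3 from C9, at a point on the way up to the saddle? Once 24% of the stretch of the path in which the bonds change lies behind, the electronic energy at B3LYP-D3(BJ)/def2-SVP in the gas phase has come to 6.7 kcal/mol above the complex of the two partners; C2-C6 measures 2.49 Å (bond order 0.15), O3-C9 measures 2.36 Å (0.13).

Where does the transition state lie? The transition state comes at 47% of the stretch of the path in which the bonds change. How high is that saddle point? It carries a barrier of 10.4 kcal/mol at B3LYP-D3(BJ)/def2-SVP in the gas phase, in electronic energy, above the complex of the two partners. Next to it stands a barrier of 14.0 kcal/mol at ωB97M-V/def2-TZVP//B3LYP-D3(BJ)/def2-SVP in the gas phase, in electronic energy, above the complex of the two partners.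

How far have the two forming bonds come at the transition state? At the transition state the two forming bonds stand, on average, at 36% of their change in bond order; under 40% counts as early and over 60% as late, so it is early; the per cent of the stretch measures something else, the place on the way. The path has a single stage.

And past the saddle, what do C2-C6 and O3-C9 measure? Once 99% of the stretch of the path in which the bonds change lies behind, the electronic energy at B3LYP-D3(BJ)/def2-SVP in the gas phase has come to 21.2 kcal/mol below the complex of the two partners; C2-C6 measures 1.57 Å (bond order 0.97), O3-C9 measures 1.60 Å (0.85). Is that all? At 99% of that stretch the path is not yet at its end: the energy there lies 7.0 kcal/mol above the minimum at the product end of the path. The calculation puts the step at a -28.2 kcal/mol reaction energy at B3LYP-D3(BJ)/def2-SVP in the gas phase, in electronic energy, between the minima at the two ends of the path.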